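Two bonds change in `C[S:2]Cc1ccccc1F.C=C[CH2:3][Br:6]>>C=C[CH2:3][S@+:2](C)Cc1ccccc1F.[Br-:6]`: S2-C3 forms and C3-Br6 breaks. As drawn, from left to right, this step is a bimolecular alkylation of a sulfide by an alkyl halide to a sulfonium salt. S2 carries a methyl group and a fluorinated benzyl group. C3 is the methylene carbon next to the vinyl group. Br6 ends as bromide, and S2 ends with three carbon neighbours and a positive charge.

One saddle point joins the two sides. How high is it? In which kind of energy do I quote it? From which zero do I count? I take these in turn.

I fix my ground rules now: energies are given in electronic energy at ωB97M-V/def2-TZVP//B3LYP-D3(BJ)/ma-def2-SVP (with p functions on hydrogen) in a conductor-like polarizable continuum model of acetonitrile, unless something else is named, and a barrier is counted from the separated molecules; the geometries were optimised in that medium too. My starting number, from the calculation, is a barrier of 15.2 kcal/mol in electronic energy above the separated molecules at ωB97M-V/def2-TZVP//B3LYP-D3(BJ)/ma-def2-SVP (with p functions on hydrogen) in a conductor-like polarizable continuum model of acetonitrile.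

Now I walk through the kinds of energy. Zero-point energy comes on next. That rung gives a barrier of 15.4 kcal/mol in electronic energy with zero-point energy above the separated molecules at ωB97M-V/def2-TZVP//B3LYP-D3(BJ)/ma-def2-SVP (with p functions on hydrogen) in a conductor-like polarizable continuum model of acetonitrile. Enthalpy is the next rung, and there I write down a barrier of 15.7 kcal/mol in enthalpy above the separated molecules at ωB97M-V/def2-TZVP//B3LYP-D3(BJ)/ma-def2-SVP (with p functions on hydrogen) in a conductor-like polarizable continuum model of acetonitrile.

After that comes the activation quantity that enters the rate of the step: the gap between the saddle point and the starting point of the count, with the thermal terms of both included. Going from electronic energy to free energy (harmonic, 1 atm) at B3LYP-D3(BJ)/ma-def2-SVP (with p functions on hydrogen) in a conductor-like polarizable continuum model of acetonitrile raises the barrier, counted from the separated molecules, by 10.9 kcal/mol. I also note a barrier of 26.1 kcal/mol in free energy (harmonic, 1 atm) above the separated molecules at ωB97M-V/def2-TZVP//B3LYP-D3(BJ)/ma-def2-SVP (with p functions on hydrogen) in a conductor-like polarizable continuum model of acetonitrile.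

The low modes are next. With Grimme's treatment I have a barrier of 28.0 kcal/mol in free energy (low modes after Grimme, 1 atm) above the separated molecules at ωB97M-V/def2-TZVP//B3LYP-D3(BJ)/ma-def2-SVP (with p functions on hydrogen) in a conductor-like polarizable continuum model of acetonitrile.

Now I switch the standard state and go back to the harmonic modes. That gives a barrier of 24.2 kcal/mol in free energy (harmonic, 1 M) above the separated molecules at ωB97M-V/def2-TZVP//B3LYP-D3(BJ)/ma-def2-SVP (with p functions on hydrogen) in a conductor-like polarizable continuum model of acetonitrile. With the low modes after Grimme again, I reach a barrier of 26.1 kcal/mol in free energy (low modes after Grimme, 1 M) above the separated molecules at ωB97M-V/def2-TZVP//B3LYP-D3(BJ)/ma-def2-SVP (with p functions on hydrogen) in a conductor-like polarizable continuum model of acetonitrile.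

Now the zero. So far I have counted from the separated molecules. The two partners also form a complex at the reactant end of the path, and that minimum is a zero of its own. That zero carries a barrier of 17.7 kcal/mol in electronic energy above the complex of the two partners at ωB97M-V/def2-TZVP//B3LYP-D3(BJ)/ma-def2-SVP (with p functions on hydrogen) in a conductor-like polarizable continuum model of acetonitrile.

How far apart do the two zeros lie? I commit to the direct comparison. Counted from the complex of the two partners the barrier in electronic energy at B3LYP-D3(BJ)/ma-def2-SVP (with p functions on hydrogen) in a conductor-like polarizable continuum model of acetonitrile is 3.4 kcal/mol higher than counted from the separated molecules. One caution: in a basis of this size each partner borrows the other's basis functions once the two are close, which lowers the complex and the transition state by a few kcal/mol against the separated molecules (basis-set superposition).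

I go back to the complex as my zero, now for the free energy. There I note a barrier of 19.2 kcal/mol in free energy (harmonic, 1 M) above the complex of the two partners at ωB97M-V/def2-TZVP//B3LYP-D3(BJ)/ma-def2-SVP (with p functions on hydrogen) in a conductor-like polarizable continuum model of acetonitrile.

Where does the step lead? The path has a reaction energy of -9.9 kcal/mol in electronic energy between the minima at the two ends of the path at ωB97M-V/def2-TZVP//B3LYP-D3(BJ)/ma-def2-SVP (with p functions on hydrogen) in a conductor-like polarizable continuum model of acetonitrile. It also has a reaction energy of -10.1 kcal/mol in electronic energy between the minima at the two ends of the path at B3LYP-D3(BJ)/ma-def2-SVP (with p functions on hydrogen) in a conductor-like polarizable continuum model of acetonitrile.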